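Bonds to make and rework in `C/[N:4]=[C:5](C)/[CH:8]=[C:6](\C)O>>C[N:4]1[C:5](C)=[CH:8][C:6]1(C)O`: C6-N4, C6-C8, C5-C8, C5-N4. The steps of its class are taken from two public data sets and computed anew: those in which the same pattern of bonds between the same elements forms, breaks and changes in order.

The reactant is an open chain with neutral atoms throughout. N4 carries a methyl group and is double-bonded to C5. C5 carries another methyl group and is joined to C8 by a single bond. C8 carries one hydrogen and is double-bonded to C6. C6 carries a methyl group and a hydroxyl group. So one end of the chain is an imine, the other end is an enol, and a single bond links the two. N4 and C6 are the two ends of the reacting stretch, with C5 and C8 between them.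

C6-N4 forms, and this new bond joins the two ends of that stretch. C6-C8 drops to a single bond. C5-C8 rises to a double bond. C5-N4 drops to a single bond. Nothing is marked as breaking outright, and no hydrogen moves: the hydroxyl hydrogen stays on its oxygen, and C8 keeps its hydrogen. The oxygen is bonded to C6 by a single bond on both sides of the arrow, and the three methyl groups stay on the atoms that carry them in the reactant. At the saddle point the reacting atoms N4, C5, C8 and C6 form a ring of four atoms.

The product is a neutral four-membered ring containing one double bond. C6 now bears its methyl and hydroxyl groups on a saturated ring carbon, and N4 bears three single bonds.

Both barriers are electronic energies in the gas phase, counted from the minimum at the reactant end of the path, on geometries from B3LYP-D3(BJ)/def2-SVP. At B3LYP/def2-SVP this step's barrier is 36.0 kcal/mol, at B3LYP-D3(BJ)/def2-SVP 35.2 kcal/mol: a move by -0.8 kcal/mol. Of its class 261 steps are computed alike: for them that move has a median of -0.1 kcal/mol, and eight of ten lie between -0.7 kcal/mol and +0.4 kcal/mol: this step lies under the lower end of that span. The class's median move, -0.1 kcal/mol, is small: what counts on a next step of this class computed alike is the allowance: the barrier at B3LYP/def2-SVP with the median added came within 0.6 kcal/mol of the barrier at B3LYP-D3(BJ)/def2-SVP in eight of ten or more of these steps. For this step the sum did not come within the allowance: 35.9 kcal/mol, 0.7 kcal/mol from its barrier at B3LYP-D3(BJ)/def2-SVP; with nothing added the two barriers lie 0.8 kcal/mol apart; this step is one of the 261 steps counted.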